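Which bonds change in `CC[C@@:2]1(c2ccc(C(C)=O)cc2)[CH2:8][C:7](=O)[O:6]1>>CC[C:2](c1ccc(C(C)=O)cc1)=[CH2:8].O=[C:7]=[O:6]`, and how do I get from one kind of reaction energy to another for this step?

Take the bonds by their labels: C8-C7 breaks and C2-O6 breaks, while C8-C2 rises to a double bond and O6-C7 rises to a double bond. The step drawn here, read from left to right, is a loss of carbon dioxide from a beta-lactone ([2+2] cycloreversion to an alkene).

The molecule on the left is a lactone with a four-membered ring, and that ring holds one oxygen atom. C8-C7 and C2-O6 lie opposite each other in the ring, and each of the two fragments takes one of the remaining ring bonds with it. C2 is the quaternary ring carbon, and it carries an ethyl group and a phenyl ring with an acetyl group in the para position. It is also a stereocentre as drawn. C8 is the ring methylene. C7 is the lactone's carbonyl carbon, and O6 is the ring oxygen.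

Two molecules stand on the right. One is an alkene whose C8 is a methylene end, and whose C2 bears both the ethyl group and the acetyl-substituted phenyl ring. C2 is no stereocentre on this side. The other molecule is carbon dioxide, made up of C7, O6 and the former carbonyl oxygen, with C7 doubly bonded to each of its two oxygen atoms.

The geometries, the harmonic frequencies and the energies all come from one level, B3LYP-D3(BJ)/def2-SVP in the gas phase; the class is one in which one molecule becomes two; for both reaction energies the reactant side's energy is taken off the product side's: a difference between the separate, relaxed molecules of the two sides; free energies are for ideal gases at 298.15 K, each species at 1 atm. The correction of this step is -13.3 kcal/mol: its reaction energy is -7.5 kcal/mol in electronic energy and -20.8 kcal/mol in free energy. -11.8 kcal/mol is the entropy term by itself: splitting one molecule into two trades vibration for translation and rotation; zero-point energy and thermal enthalpy make up the other -1.5 kcal/mol of the correction. Whatever the class, over 8,144 computed steps in which one molecule becomes two, the largest with 24 non-hydrogen atoms, the median of the corrections is -15.1 kcal/mol and four in five fall between -17.1 kcal/mol and -13.3 kcal/mol; for a step whose class is not counted, that gives: electronic reaction energy less 15.1 kcal/mol, margin 2.0 kcal/mol. The margin is too narrow for some kinds of splitting, though, which take off about 18 kcal/mol. The 172 steps counted for this class have their median correction at -13.4 kcal/mol, and four in five of the corrections lie between -14.3 kcal/mol and -13.1 kcal/mol; this step's own correction lies inside that range. With the class known, take 13.4 kcal/mol off a further step's electronic reaction energy to get the one in free energy, with a margin of 0.9 kcal/mol (how far that range reaches from its median); a margin here is on the correction alone, not on the reaction energy's own accuracy. On this step the coarser rule gives -22.6 kcal/mol against -20.8 kcal/mol computed: 1.8 kcal/mol apart, inside the coarser rule's margin of 2.0 kcal/mol. The class's rule on this step: -7.5 kcal/mol less 13.4 kcal/mol gives -20.9 kcal/mol, 0.1 kcal/mol from the computed -20.8 kcal/mol, inside the class's margin of 0.9 kcal/mol; the nearer estimate is the class's.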